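`FC(F)(F)/[C:5]([CH:4]=[CH2:9])=[CH:1]\CCC/[CH:2]=[CH:6]/C(F)(F)F`

Two trifluoromethyl groups sit right on the reacting atoms of this open chain, one on C5 and one on C6, in `FC(F)(F)/[C:5]([CH:4]=[CH2:9])=[CH:1]\CCC/[CH:2]=[CH:6]/C(F)(F)F>>FC(F)(F)[C:5]1=[CH:4][CH2:9][C@H:6](C(F)(F)F)[C@H:2]2CCC[C@@H:1]12`. The step drawn here, read from left to right, is an intramolecular Diels-Alder reaction.

The reactant is a single molecule with two unsaturated ends joined by a tether. One end is the diene, the four carbons C9, C4, C5 and C1 in a row, with double bonds C9-C4 and C5-C1 and a single bond C4-C5 between them. C9 is a bare terminal methylene and C4 carries one hydrogen. C5, an inner carbon of the diene, carries one of the trifluoromethyl groups. C1, the other terminus, carries one hydrogen and the tether. The tether is three methylene groups in a row, and it ends at C2. The other end of the molecule is the dienophile, the double bond C6-C2. C2 carries one hydrogen and the tether; C6 carries one hydrogen and the other trifluoromethyl group.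

Two bonds form: C9-C6 joins the methylene end of the diene to the carbon with the trifluoromethyl group, and C1-C2 joins the two carbons that hold the tether. C9-C4, C5-C1 and C6-C2 each drop to a single bond, and C4-C5 rises to a double bond. The bonds of the tether and of both trifluoromethyl groups stay as drawn.

The product has a new six-membered ring of C1, C2, C6, C9, C4 and C5, with its one double bond at C4-C5. The tether, with C1 and C2, closes a five-membered ring fused on at the new C1-C2 bond. C5 still bears its trifluoromethyl group, C9 is now a ring methylene, and C1, C2 and C6 are stereocentres with one hydrogen each.

On geometries from B3LYP-D3(BJ)/def2-SVP throughout: electronic energies in the gas phase, with barriers from the reactant at its lowest located minimum. At B3LYP/def2-SVP this step's barrier is 23.3 kcal/mol, at B3LYP-D3(BJ)/def2-SVP 19.4 kcal/mol: a move by -3.9 kcal/mol. The 329 steps of its class computed alike show -7.3 kcal/mol in the median for that change, eight of ten between -9.0 kcal/mol and -4.6 kcal/mol: this step lies over the upper end of that span. A next step of this class computed alike: its barrier at B3LYP/def2-SVP plus the class's median, give or take 2.7 kcal/mol, is what to expect at B3LYP-D3(BJ)/def2-SVP: it held in eight of ten or more of these steps. For this step the sum did not come within the allowance: 16.0 kcal/mol, 3.4 kcal/mol from its barrier at B3LYP-D3(BJ)/def2-SVP.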